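`N/[N:2]=[NH+:9]\[CH2-:1].O[CH3:5]`

An amino group sits on N2, a methylene end sits on N9, and a hydroxyl group sits on C5 in the step `N/[N:2]=[NH+:9]\[CH2-:1].O[CH3:5]>>N[NH:2][NH:9][CH2:1][CH2:5]O`. The steps classed with this one are steps that start from two molecules, taken from a public data set and computed anew; they share one pattern of bonds with it: a carbon-carbon bond forms, a hydrogen-nitrogen bond forms, a carbon-hydrogen bond breaks and a nitrogen-nitrogen double bond becomes a single bond. For the class it counts which bonds change and which of them share an atom, nothing else in the molecules; no member has more than 9 non-hydrogen atoms.

What is each molecule? One is an open chain of three nitrogens and one carbon, with the amino nitrogen bonded to N2 and N2 joined to N9 by the double bond. N9 bears one hydrogen and the formal positive charge; C1, bonded to N9, bears two hydrogens and the formal negative charge. The other molecule is methanol, whose carbon C5 bears three hydrogens, H5 among them.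

Which bonds change between these atoms? C1-C5 forms and joins the two molecules through carbon. C5-H5 breaks and N2-H5 forms, handing H5 from the methanol carbon to N2. N2-N9 drops to a single bond. At the saddle point the reacting atoms form a ring of five atoms: C1, C5, H5, N2 and N9.

What is new in the product? It is the open chain `N[NH:2][NH:9][CH2:1][CH2:5]O`, with a new carbon-carbon bond between the former methylene end and the carbon bearing the hydroxyl group, and a new hydrogen on N2. Both formal charges are gone.

Electronic energies in the gas phase, barriers from the separated molecules; both levels on geometries from B3LYP-D3(BJ)/def2-SVP.

Between B3LYP/def2-SVP and B3LYP-D3(BJ)/def2-SVP this step's barrier moves by -4.9 kcal/mol: from 45.9 kcal/mol to 41.0 kcal/mol. Of its class 44 steps are computed alike: for them that move has a median of -5.6 kcal/mol, and eight of ten lie between -6.8 kcal/mol and -4.4 kcal/mol: this step lies inside that span. Take the barrier at B3LYP/def2-SVP of a next step computed alike and add the median of its class; the barrier at B3LYP-D3(BJ)/def2-SVP should lie within 1.2 kcal/mol of that: of the steps counted, eight of ten or more bear that out. With nothing added this step's barriers at B3LYP/def2-SVP and at B3LYP-D3(BJ)/def2-SVP lie 4.9 kcal/mol apart; adding the median gives 40.3 kcal/mol and leaves 0.7 kcal/mol: within the allowance. The 44 steps counted include this step.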